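`c1ccc([C:4](=[O:8])[N-:3][N+:6]#[C:7]c2ccco2)cc1`

A phenyl ring sits on C4, which also carries O8 as a carbonyl oxygen and has N3 as its nitrogen neighbour. A furan ring sits on C7, joined through the furan carbon next to the furan oxygen. The step as drawn is `c1ccc([C:4](=[O:8])[N-:3][N+:6]#[C:7]c2ccco2)cc1>>c1ccc(-[c:4]2[o:8][c:7](-c3ccco3)[n:6][n:3]2)cc1`.

As drawn, from left to right, this step is a ring closure of an N-acyl nitrile imine to a 1,3,4-oxadiazole.

What is the reactant? It is an open chain that runs from the phenyl ring through C4, N3, N6 and C7 to the furan ring. N3 bears a formal negative charge and N6, its direct neighbour, a formal positive charge. N6 and C7 share a triple bond, and the furan ring is the one other partner of C7.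

What is the product? It carries no formal charges. It holds a five-membered ring of two carbons, two nitrogens and one oxygen, with the oxygen between the two carbons. The phenyl ring stands on one of these ring carbons and the furan ring on the other.

Which bonds change? C7-O8 forms and closes the ring. With the double bonds of the product written in fixed places, C4-O8 drops to a single bond and N3-C4 rises to a double bond. C7-N6, a triple bond in the reactant, drops to a double bond.

Every barrier is taken from the reactant at its lowest located minimum; every structure stays as optimised in the gas phase; a solvent model changes the energy alone; the level is B3LYP-D3(BJ)/def2-SVP throughout, and the kind of energy is electronic. This step's barrier is 5.9 kcal/mol in the gas phase and 5.8 kcal/mol in a conductor-like polarizable continuum model of acetonitrile: the change of medium shifts the barrier by -0.1 kcal/mol. Taking the 134 counted steps of the class together, the barrier shifts by a median of +1.5 kcal/mol, in eight of ten steps by +0.6 kcal/mol to +1.9 kcal/mol; this step belongs to those counted and lies below that span. When a further step of the class is taken up, the barrier in the gas phase plus 1.5 kcal/mol serves as the estimate of the one in the conductor-like model of acetonitrile; the margin that goes with the estimate is 0.9 kcal/mol (so far does the span reach from its median); the margin speaks of the shift alone and leaves open whether the continuum model is right; more than half of the median shift is margin here (0.9 kcal/mol of 1.5 kcal/mol): the direction carries to a further step, the size much less so. Carried out on this step, the rule gives 5.9 kcal/mol plus 1.5 kcal/mol, that is 7.4 kcal/mol; the barrier computed in the conductor-like model of acetonitrile is 5.8 kcal/mol, a distance of 1.6 kcal/mol, outside the margin; the barrier in the gas phase, left as it is, lies 0.1 kcal/mol from the value computed in the conductor-like model of acetonitrile: nearer than the rule's estimate.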